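`CC(=O)N(C)c1cccc[c:1]1[O:6][C:9](C)=[S:2]`

Looking at the drawing, C1 is a carbon of a benzene ring, and the neighbouring ring carbon carries a nitrogen with a methyl group and an acetyl group on it. C1 holds O6, and O6 is joined to C9, which carries a methyl group and a double bond to S2. The reaction as drawn is `CC(=O)N(C)c1cccc[c:1]1[O:6][C:9](C)=[S:2]>>CC(=O)N(C)c1cccc[c:1]1[S:2][C:9](C)=[O:6]`.

As drawn, from left to right, this step is a 1,3 shift of an aryl group from oxygen to sulfur in O-aryl thiono compounds.

To get from one side to the other, C1-S2 forms and C1-O6 breaks. O6-C9 rises to a double bond, and C9-S2 drops to a single bond. The nitrogen group on the neighbouring ring carbon stays as drawn.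

Two questions are open. How high is the saddle point of this step? And how much does that figure depend on the level of theory used to read it?

The saddle point and the minima on both sides were optimised at B3LYP-D3(BJ)/def2-SVP, and every other level here is a single point on those structures. The level is B3LYP-D3(BJ)/def2-SVP in the gas phase, the energies are given in electronic energy and a barrier is counted from the reactant at its lowest located minimum, unless something else is named.

Start with what each of the other levels does to the barrier. At B3LYP-D3(BJ)/def2-SVP, in electronic energy, the D3(BJ) dispersion term moves the barrier, counted from the reactant at its lowest located minimum, by 0.6 kcal/mol: the two values count as about the same. Then comes M06-2X/6-31G(d): from B3LYP-D3(BJ)/def2-SVP to M06-2X/6-31G(d)//B3LYP-D3(BJ)/def2-SVP the barrier, counted from the reactant at its lowest located minimum, rises by 6.2 kcal/mol; both barriers are in electronic energy in the gas phase. With its partner in another basis set, M06-2X/def2-TZVP, the picture is this: from B3LYP-D3(BJ)/def2-SVP to M06-2X/def2-TZVP//B3LYP-D3(BJ)/def2-SVP the barrier, counted from the reactant at its lowest located minimum, rises by 5.0 kcal/mol; both barriers are in electronic energy in the gas phase. The remaining level is PBE0-D3(BJ)/def2-SVP: from B3LYP-D3(BJ)/def2-SVP to PBE0-D3(BJ)/def2-SVP//B3LYP-D3(BJ)/def2-SVP the barrier, counted from the reactant at its lowest located minimum, moves by 0.7 kcal/mol: the two values count as about the same; both barriers are in electronic energy in the gas phase.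

Now the heights themselves, in the same order of levels. For this saddle point, the barrier in electronic energy above the reactant at its lowest located minimum in the gas phase, always with the saddle point and the minima on both sides as optimised at B3LYP-D3(BJ)/def2-SVP, comes to 41.7 kcal/mol at B3LYP-D3(BJ)/def2-SVP, 41.1 kcal/mol at B3LYP/def2-SVP, 47.9 kcal/mol at M06-2X/6-31G(d), 46.7 kcal/mol at M06-2X/def2-TZVP and 42.4 kcal/mol at PBE0-D3(BJ)/def2-SVP.

What about the other end of the path, the product with its new carbonyl at C9? The step comes out with a reaction energy that comes to -10.5 kcal/mol in electronic energy between the reactant and the product, each at its lowest located minimum at B3LYP-D3(BJ)/def2-SVP in the gas phase. Beside it stands a reaction energy that comes to -10.8 kcal/mol in electronic energy between the reactant and the product, each at its lowest located minimum at B3LYP/def2-SVP//B3LYP-D3(BJ)/def2-SVP in the gas phase. The single points continue with a reaction energy that comes to -7.7 kcal/mol in electronic energy between the reactant and the product, each at its lowest located minimum at M06-2X/6-31G(d)//B3LYP-D3(BJ)/def2-SVP in the gas phase. Then comes a reaction energy that comes to -10.5 kcal/mol in electronic energy between the reactant and the product, each at its lowest located minimum at M06-2X/def2-TZVP//B3LYP-D3(BJ)/def2-SVP in the gas phase. Last stands a reaction energy that comes to -10.9 kcal/mol in electronic energy between the reactant and the product, each at its lowest located minimum at PBE0-D3(BJ)/def2-SVP//B3LYP-D3(BJ)/def2-SVP in the gas phase.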